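We have two molecules on the board. The first is diazomethane, `[CH2:5]=[N+:4]=[N-:6]`: a methylene carbon C5 bonded to N4, which carries the positive formal charge, and N4 bonded to the terminal nitrogen N6, which carries the negative one. The second is `O=[N+]([O-])/[CH:2]=[CH:3]/C1CC1`, with a double bond C2-C3, a nitro group on C2 and a cyclopropyl group on C3. Each of these two carbons also keeps one hydrogen. The ends of diazomethane, C5 and N6, must each find one carbon of that double bond, and a ring of five atoms closes.

That leaves us a fork, with two ways to pair the ends. On the nitro-bearing carbon at carbon path, C5-C2 forms and N6-C3 forms, and we arrive at `O=[N+]([O-])[C@H:2]1[CH2:5][N:4]=[N:6][C@@H:3]1C1CC1`. On the nitro-bearing carbon at nitrogen path, C5-C3 forms and N6-C2 forms, and we arrive at `O=[N+]([O-])[C@@H:2]1[N:6]=[N:4][CH2:5][C@H:3]1C1CC1`. In both, C2-C3 drops to a single bond and C5-N4 drops to a single bond.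

What can be said from these drawings alone? The forecaster pictured diazomethane as a nucleophilic dipole with its electron density on C5. The forecaster reasoned that the nitro group would drain the double bond and make C3 the most electrophilic site. It reasoned that negative charge developing at C2 would spread onto the nitro oxygens. C5 should then attack C3, and N6 should close the ring at C2. The other pairing would put the nucleophilic carbon on the less electrophilic site. The forecaster judged that the cyclopropyl group near C3 would offset part of that electronic penalty. The forecaster expected that the path placing the nitro-bearing carbon at nitrogen would have the lower barrier, and it guessed a figure for the gap.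

Barriers are counted from the separated molecules; unless something else is named they are given in electronic energy, in the gas phase, at ωB97M-V/def2-TZVP//B3LYP-D3(BJ)/def2-SVP. The blind forecast that the nitro-bearing carbon at nitrogen path would have the lower barrier holds: the barrier in electronic energy above the separated molecules at ωB97M-V/def2-TZVP//B3LYP-D3(BJ)/def2-SVP in the gas phase on the nitro-bearing carbon at carbon path, 13.8 kcal/mol, is higher than that on the nitro-bearing carbon at nitrogen path, 11.0 kcal/mol. As for the size of the gap, the blind forecast of 3.0 kcal/mol for the gap by which the nitro-bearing carbon at nitrogen path would lie below the other, both barriers taken in electronic energy above the separated molecules at ωB97M-V/def2-TZVP//B3LYP-D3(BJ)/def2-SVP in the gas phase, came out 0.2 kcal/mol too large, which counts as a hit.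

Now we go inside the two transition states, and by bond order is meant the Wiberg bond order in the IAO basis, by charge the IAO charge, at B3LYP-D3(BJ)/def2-SVP. How far has each new bond come on the nitro-bearing carbon at carbon path? C5-C2 stands at 36% of its change in bond order at the transition state of the nitro-bearing carbon at carbon path, and N6-C3 stands at 34% of its change in bond order. Set side by side, C5-C2 and N6-C3 are about equally far along at the transition state of the nitro-bearing carbon at carbon path.

The same question goes to the nitro-bearing carbon at nitrogen path, where the new bonds are C5-C3 and N6-C2. C5-C3 stands at 43% of its change in bond order at the transition state of the nitro-bearing carbon at nitrogen path, and N6-C2 stands at 22% of its change in bond order. Set side by side on this path, at the transition state of the nitro-bearing carbon at nitrogen path, N6-C2 is less advanced than C5-C3. Where do these saddle points stand on the way from the two molecules to the ring? The transition state is early in both paths.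

With both saddle points on the board, we come back to the barriers. The barrier in electronic energy above the separated molecules at ωB97M-V/def2-TZVP//B3LYP-D3(BJ)/def2-SVP in the gas phase of the nitro-bearing carbon at nitrogen path lies 2.8 kcal/mol below that of the nitro-bearing carbon at carbon path, and the nitro-bearing carbon at nitrogen path is favoured over the nitro-bearing carbon at carbon path, of the paths computed.

What sets the two saddle points apart? We look at the charges, beginning with the methylene carbon. At this atom, the charge on C5 at the transition state of the nitro-bearing carbon at carbon path, -0.26 e, and that at the transition state of the nitro-bearing carbon at nitrogen path, -0.27 e, are about the same. At the other end of diazomethane, the charge on N6 at the transition state of the nitro-bearing carbon at nitrogen path, -0.05 e, is more positive than that at the transition state of the nitro-bearing carbon at carbon path, -0.08 e. The two carbons of the former double bond come next, and there we find -0.13 e on C2 at the transition state of the nitro-bearing carbon at carbon path and -0.13 e on C3. The other saddle point has -0.17 e on C2 at the transition state of the nitro-bearing carbon at nitrogen path and -0.10 e on C3.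

Where do the two rings end up, measured from the starting molecules? The reaction energy in electronic energy between the separate, relaxed molecules of the two sides at ωB97M-V/def2-TZVP//B3LYP-D3(BJ)/def2-SVP in the gas phase on the nitro-bearing carbon at carbon path, -37.3 kcal/mol, is lower than that on the nitro-bearing carbon at nitrogen path, -34.7 kcal/mol. The board ends with the barriers from the geometry optimisations, where the barrier in electronic energy above the separated molecules at B3LYP-D3(BJ)/def2-SVP in the gas phase on the nitro-bearing carbon at carbon path, 10.7 kcal/mol, is higher than that on the nitro-bearing carbon at nitrogen path, 8.0 kcal/mol.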